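How far along its path does the saddle point of this step lie, and does the step go with the others of its kind?

Let us begin at the reactant end of the path, where each of the two molecules is still whole and every bond is as drawn on the left of this reaction: `O=[C:6]=[CH:1]C(F)(F)F.CC(C)[C:3](C)=[C:4]=O>>CC(C)[C@:3]1(C)[C:6](=O)[C@@H:1](C(F)(F)F)[C:4]1=O`. The step drawn here, read from left to right, is a [2+2] cycloaddition of two ketenes to a cyclobutane-1,3-dione.

Take the left-hand molecule, `O=[C:6]=[CH:1]C(F)(F)F`. C6 carries the oxygen and is doubly bonded to C1. C1 bears one hydrogen and a trifluoromethyl group, and with that the molecule is complete.

The right-hand molecule, `CC(C)[C:3](C)=[C:4]=O`, has the same reacting skeleton. C4 carries the oxygen and is doubly bonded to C3. C3 bears no hydrogen: its two groups are a methyl group and an isopropyl group.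

Each molecule therefore brings one oxygen-bearing carbon and one carbon that holds the substituents. What has to change to reach the product, `CC(C)[C@:3]1(C)[C:6](=O)[C@@H:1](C(F)(F)F)[C:4]1=O`? Two bonds form and none breaks. C1-C4 forms between the substituent-bearing carbon of the left-hand molecule and the oxygen-bearing carbon of the right-hand one. C6-C3 forms between the oxygen-bearing carbon of the left-hand molecule and the substituent-bearing carbon of the right-hand one. Each new bond thus joins a carbon bearing oxygen to a carbon bearing substituents.

Two further bonds change in the same step. C1-C6 drops to a single bond, and C3-C4 drops to a single bond. The oxygens stay where they were, one on C6 and one on C4, each still doubly bonded to its carbon.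

Now walk around the product: the atoms run C3, C6, C1, C4 and back to C3. The product holds a four-membered ring. C6 and C4 are not neighbours in it: C1 lies between them on one side and C3 on the other.

What sits at the reacting atoms as drawn? C1 keeps its hydrogen and its trifluoromethyl group, and C3 keeps its methyl and isopropyl groups. Both C1 and C3 are drawn with a defined configuration in the product. The two new bonds therefore differ in what they join: C1-C4 reaches the carbon with the hydrogen and the trifluoromethyl group, and C6-C3 reaches the carbon with the two alkyl groups.

A bond's progress is the share made of its change in Wiberg bond order from end to end of the path; the energies, electronic, in the gas phase, at B3LYP-D3(BJ)/def2-SVP, count from the complex of the two partners. 30.0 kcal/mol is the barrier, -24.2 kcal/mol the reaction energy. At the saddle point C1-C4 measures 1.73 Å (bond order 0.64) and C6-C3 measures 2.74 Å (bond order 0.13). On the mean the two forming bonds have come 42% of their way at the saddle point; the 68 steps of its class computed alike show a median of 39%, eight of ten between 29% and 47%: this step lies inside that span. These steps split at their median reaction energy, -27.8 kcal/mol: the more downhill half has its saddle points at a median of 33%, the other half at 43%: in this class the bonds have come less far at the saddle points of the more downhill steps; this step is of the less downhill half. Its class beside two others computed alike, in the order of their median reaction energies; each gives that median and the median of how far the bonds have come at the saddle points: a 1,3-dipolar cycloaddition of a nitrile ylide to an alkene, 166 steps: -61.9 kcal/mol, 23%; this step's class, 68 steps: -27.8 kcal/mol, 39%; a 1,5-shift of an acyl group between the two oxygens of an enol ester of a 1,3-dicarbonyl compound, 73 steps: +0.3 kcal/mol, 50%. Over the steps of this step's class the bond in C1-C4's place is the further along at the saddle point in 99 of every 100, the one in C6-C3's place in 1; in 0 the two are level or no call can be made; in this step C1-C4 is the further along. At the more reliable ωB97M-V/def2-TZVP the median reaction energy for the 1,3-dipolar cycloaddition of a nitrile ylide to an alkene would be about -70 kcal/mol in place of -61.9 kcal/mol.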